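`CS[C:2](=[S:8])[O:1][CH2:5][CH2:3]C(=O)N(C)C`

C3 of the reactant `CS[C:2](=[S:8])[O:1][CH2:5][CH2:3]C(=O)N(C)C` carries the dimethylamide group through its carbonyl carbon, along with H3 and one further hydrogen, and its other neighbour is the methylene carbon C5. C5 is bonded to O1, and O1 to C2, a carbon that holds a methylthio group and the doubly bonded sulfur S8. On the other side stand two molecules, `CS[C:2]([SH:8])=[O:1]` and `CN(C)C(=O)[CH:3]=[CH2:5]`. As drawn, from left to right, this step is a Chugaev elimination.

One product is built on C2: this carbon carries the methylthio group, a double bond to O1 and a single bond to S8, and S8 bears the former H3. The other molecule has C3 and C5 joined by a double bond, with C5 as a methylene end and C3 holding the dimethylamide group and one hydrogen. The new bond on the product side is H3-S8, as H3 passes from C3 to S8. Two bonds are gone, H3-C3 and C5-O1. C3-C5 rises to a double bond, O1-C2 rises to a double bond, and C2-S8 drops to a single bond. At the transition state the reacting atoms S8, C2, O1, C5, C3 and H3 form a ring of six atoms.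

Reaction energies are differences between the separate, relaxed molecules of the two sides; both levels are run on one set of geometries, from B3LYP-D3(BJ)/def2-SVP; the comparison is of electronic energies in the gas phase. This step's reaction energy reads 9.1 kcal/mol at B3LYP/def2-SVP and 15.3 kcal/mol at B3LYP-D3(BJ)/def2-SVP; that is a shift of +6.2 kcal/mol. Within the class, over 148 counted steps, the shift has its median at +7.6 kcal/mol; +5.4 kcal/mol to +10.0 kcal/mol holds eight of ten; this step, one of those counted, lies inside that span. For a further step in this class, add 7.6 kcal/mol to its reaction energy at B3LYP/def2-SVP to estimate the one at B3LYP-D3(BJ)/def2-SVP, give or take 2.4 kcal/mol, that span's farthest reach from its median; what the margin covers is the shift's spread among the counted steps, not the error of either level. For this step the rule yields 9.1 kcal/mol plus 7.6 kcal/mol, that is 16.7 kcal/mol, where B3LYP-D3(BJ)/def2-SVP gives 15.3 kcal/mol, 1.4 kcal/mol away, inside the margin.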